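What can be read off before any number is asked for? The step as drawn is `C[CH:9]=[N+:2]=[N-:1].c1ccc(C[C:6]#[CH:3])nc1>>C[C@H:9]1[N:2]=[N:1][C:6](Cc2ccccn2)=[CH:3]1`. In the diazo partner, C9 carries a methyl group and one hydrogen and is bonded to N2, and N1 is the terminal nitrogen. In the alkyne, C3 is the terminal carbon and carries hydrogen, while C6 carries a methylene group. That methylene group links C6 to a pyridine ring, at the ring carbon next to the ring nitrogen. C9-C3 and N1-C6 are the two new bonds, and C9, N2, N1, C6 and C3 make up a ring of five atoms in the product.

The step drawn here, read from left to right, is a 1,3-dipolar cycloaddition of a diazo compound to an alkyne.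

How high is the climb to the saddle point, and what does a quoted height include? Which kind of energy is meant, and does the answer depend on the method or the surroundings?

The setting, unless another is named: electronic energy, ωB97M-V/def2-TZVP//B3LYP-D3(BJ)/def2-SVP, the gas phase, with a barrier measured from the separated molecules. On those terms the calculation finds a barrier that comes to 14.5 kcal/mol above the separated molecules, in electronic energy at ωB97M-V/def2-TZVP//B3LYP-D3(BJ)/def2-SVP in the gas phase.

Is bare electronic energy enough? Zero-point energy is the vibrational energy that a molecule retains even in its lowest vibrational state. Once it is included, the saddle point stands at a barrier that comes to 15.6 kcal/mol above the separated molecules, in electronic energy with zero-point energy at ωB97M-V/def2-TZVP//B3LYP-D3(BJ)/def2-SVP in the gas phase. Enthalpy is the next kind to ask about, and it brings a barrier that comes to 15.1 kcal/mol above the separated molecules, in enthalpy at ωB97M-V/def2-TZVP//B3LYP-D3(BJ)/def2-SVP in the gas phase. Free energy comes next, with a barrier that comes to 27.5 kcal/mol above the separated molecules, in free energy (harmonic, 1 atm) at ωB97M-V/def2-TZVP//B3LYP-D3(BJ)/def2-SVP in the gas phase. What do the low modes contribute? Their other treatment brings a barrier that comes to 28.4 kcal/mol above the separated molecules, in free energy (low modes after Grimme, 1 atm) at ωB97M-V/def2-TZVP//B3LYP-D3(BJ)/def2-SVP in the gas phase. And the standard state? Its change gives a barrier that comes to 25.6 kcal/mol above the separated molecules, in free energy (harmonic, 1 M) at ωB97M-V/def2-TZVP//B3LYP-D3(BJ)/def2-SVP in the gas phase. The same change, with the low modes treated the other way, gives a barrier that comes to 26.5 kcal/mol above the separated molecules, in free energy (low modes after Grimme, 1 M) at ωB97M-V/def2-TZVP//B3LYP-D3(BJ)/def2-SVP in the gas phase.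

How much depends on the method? Level after level on the same structures (the saddle point and the minima on both sides, from B3LYP-D3(BJ)/def2-SVP), the barrier in electronic energy above the separated molecules in the gas phase reads 11.4 kcal/mol at B3LYP-D3(BJ)/def2-SVP, 9.9 kcal/mol at B3LYP-D3(BJ)/6-31G(d), 14.2 kcal/mol at M06-2X/6-311+G(d,p), 10.6 kcal/mol at PBE0-D3(BJ)/def2-SVP and 14.5 kcal/mol at ωB97M-V/def2-TZVP. Taking the geometry's own level as the reference, going from B3LYP-D3(BJ)/def2-SVP to B3LYP-D3(BJ)/6-31G(d)//B3LYP-D3(BJ)/def2-SVP, in electronic energy in the gas phase, lowers the barrier, counted from the separated molecules, by 1.5 kcal/mol. Against that same reference, going from B3LYP-D3(BJ)/def2-SVP to M06-2X/6-311+G(d,p)//B3LYP-D3(BJ)/def2-SVP, in electronic energy in the gas phase, raises the barrier, counted from the separated molecules, by 2.8 kcal/mol. The third comparison runs alike: going from B3LYP-D3(BJ)/def2-SVP to PBE0-D3(BJ)/def2-SVP//B3LYP-D3(BJ)/def2-SVP, in electronic energy in the gas phase, moves the barrier, counted from the separated molecules, by 0.8 kcal/mol: the two values count as about the same.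

What of a surrounding continuum? One answer comes from the conductor-like model: at B3LYP-D3(BJ)/def2-SVP, in electronic energy, a conductor-like polarizable continuum model of acetonitrile in place of the gas phase moves the barrier, counted from the separated molecules, by 0.8 kcal/mol: the two values count as about the same. The density-based model gives its own answer: at B3LYP-D3(BJ)/def2-SVP, in electronic energy, the SMD (solvation model based on density) continuum model of acetonitrile in place of the gas phase moves the barrier, counted from the separated molecules, by 0.0 kcal/mol: the two values count as about the same. Toluene is the second case: at B3LYP-D3(BJ)/def2-SVP, in electronic energy, a conductor-like polarizable continuum model of toluene in place of the gas phase moves the barrier, counted from the separated molecules, by 0.5 kcal/mol: the two values count as about the same. Its density-based counterpart remains to be checked: at B3LYP-D3(BJ)/def2-SVP, in electronic energy, the SMD (solvation model based on density) continuum model of toluene in place of the gas phase moves the barrier, counted from the separated molecules, by 0.0 kcal/mol: the two values count as about the same.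

Where does the step lead? The path has a -56.7 kcal/mol reaction energy between the minima at the two ends of the path, in electronic energy at ωB97M-V/def2-TZVP//B3LYP-D3(BJ)/def2-SVP in the gas phase. It also has a -52.5 kcal/mol reaction energy between the minima at the two ends of the path, in electronic energy at B3LYP-D3(BJ)/def2-SVP in the gas phase.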